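Reading `Cl[C:3]#[N+:8][O-:9].c1coc([C:7]#[N:6])n1>>Cl[c:3]1[n:8][o:9][c:7](-c2ncco2)[n:6]1`, the bonds to make are C3-N6 and O9-C7, and what has to give is the triple bond C3-N8 and the triple bond N6-C7, both of which stay bonds between the same two atoms. The step drawn here, read from left to right, is a 1,3-dipolar cycloaddition of a nitrile oxide to a nitrile. The nitrile oxide is `[O-:9][N+:8]#[C:3]Cl`, a chain of three atoms, C3, N8 and O9, with chlorine on C3. N8 carries the formal plus charge and O9 the formal minus charge. As drawn, C3 has two neighbours, chlorine and N8, and O9 has one, N8. N8-O9 is drawn as a single bond in both the reactant and the product. The nitrile is `[N:6]#[C:7]c1ncco1`, an oxazole: a five-membered ring with one oxygen and one nitrogen, both bonded to the ring carbon that carries the cyano group. C7 is the cyano carbon, attached to that ring carbon, and N6 is the cyano nitrogen, which bears nothing else. The two ends of the three-atom chain meet the two ends of the cyano group: C3 pairs with N6, and O9 pairs with C7. Chlorine is the only substituent at the chain, and the oxazole ring is the only substituent at the cyano group. The product `Cl[c:3]1[n:8][o:9][c:7](-c2ncco2)[n:6]1` has a new five-membered ring, an oxadiazole, built from C3, N8, O9, C7 and N6. In it C3 bears the chlorine and C7 bears the oxazole ring, and the formal charges on N8 and O9 are gone. The oxazole ring is drawn the same on both sides.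

Gas phase, electronic energies, barriers from the separated molecules; the geometries come from B3LYP-D3(BJ)/def2-SVP. This step's barrier is 11.9 kcal/mol at B3LYP/def2-SVP and 7.5 kcal/mol at B3LYP-D3(BJ)/def2-SVP: it moves by -4.4 kcal/mol. That move has a median of -4.9 kcal/mol in its class (63 steps computed alike) and runs from -5.7 kcal/mol to -4.2 kcal/mol in eight of ten: this step lies inside that span. For a next step of this class computed alike: add the class's median to the barrier at B3LYP/def2-SVP and allow for 0.8 kcal/mol: in eight of ten or more of these steps the sum lay that near the barrier at B3LYP-D3(BJ)/def2-SVP. This step's own sum, 7.0 kcal/mol, misses its barrier at B3LYP-D3(BJ)/def2-SVP by 0.5 kcal/mol: within the allowance; with nothing added the two barriers lie 4.4 kcal/mol apart; this step is one of the 63 steps counted.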